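We begin with the bonds that form and break, and we put the whole step on the board: `[Pd:4]<-1(<-[CH2:3]=[CH:6]1C(OC)=O)(<-[P:5](c1ccccc1)(c1ccccc1)c1ccccc1)([c:1]1ccc(c(Cl)c1Nc1c(-c2n[nH]c(S)n2)cccc1)C)[Br:2]>>[Pd:4]1<-2([Br:2])(<-[cH]3[c:1]2([CH2:3][C@@H:6]1C(OC)=O)c(c(c(c3)C)Cl)Nc1ccccc1-c1n[nH]c(S)n1)<-[P:5](c1ccccc1)(c1ccccc1)c1ccccc1`. In the drawing C1-C3 forms while Pd4-C3 breaks and Pd4-C1 loosens; C6-C3 drops from a double to a single bond, and Pd4-C6 goes from a dative to an ordinary single bond. The step is an insertion of an alkene into a bond between palladium and an aryl carbon. An arrow in the drawing shows a ligand atom that lends electrons to the metal, and neighbouring carbons with arrows are held side-on as one unit. The source of the energies and structures is OrbMol v2 (a neural network potential).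

Reading the left side, we find the aryl group on Pd4 through C1. That ring carries a methyl group and a chlorine, and the carbon beside C1 carries an amine nitrogen that links to a second benzene ring, which in turn bears a triazole with a thiol group. At the start Pd4 carries triphenylphosphine and bromide. The alkene is methyl acrylate: C3 is its terminal methylene and C6 holds the methyl ester. On the right side, C3 sits between C1 and C6, and Pd4, C1, C3 and C6 make one ring.

The drawing leaves some matters open, and we ask them aloud. Which atoms lie opposite each other on Pd4, at the start and at the end? On Pd4, C1 lies opposite Br2 at the start and C6 opposite P5 at the end, and no rearranged form was calculated. How does the alkene lie at the start? At the start the alkene already lies in the plane of the other ligands, and the cost of turning it from an upright form is not counted. What becomes of the ring that carried C1? The ring that moved stays on Pd4 at the end, side-on through C1 and its neighbour.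

How far has each bond travelled at the transition state? We take the carbons first. C1-C3 moves from 2.67 Å through 1.94 Å at the saddle point to 1.53 Å. Before the step C6-C3 is 1.35 Å, at the transition state 1.43 Å, after the step 1.52 Å. Next come the bonds to the metal. Pd4-C1 runs from 2.04 Å before the step to 2.14 Å in the transition state. Before the step Pd4-C3 is 2.38 Å, at the transition state 2.35 Å, after the step 2.72 Å. Pd4-C6 is 2.11 Å in the transition structure and 2.05 Å after the step. The other ligands on Pd4 get the same reading. Pd4-P5 comes to 2.35 Å at the saddle, against 2.29 Å before the step and 2.42 Å after the step. At the transition state Pd4-Br2 stands at 2.47 Å; it is 2.54 Å before the step and 2.44 Å after the step.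

With the shape on the board, we turn to the energies. OrbMol v2 imitates ωB97M-V/def2-TZVPD; a small network trained at that level on similar steps corrected the electronic energies. Zero-point energy is left out of the electronic energies. The scale is gas-phase electronic energy, from the starting form, unless said otherwise. The saddle point carries a barrier of 11.7 kcal/mol in electronic energy. The barrier is that of one initial conformer. The second minimum sits 4.6 kcal/mol below the first in electronic energy. We also write down an activation barrier of 16.3 kcal/mol in electronic energy for the way back. The thermal terms come from the potential without the correction. We add a barrier that comes to 12.2 kcal/mol in free energy (298 K, one atmosphere, low modes treated after Grimme). The free energy of the step at 298 K comes to -3.1 kcal/mol.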